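`c1ccc([N+:4](=[CH2:6])[O-:3])cc1.c1cc([C:9]#[CH:7])co1`

C6-C9 and O3-C7 are the two bonds I have to make in `c1ccc([N+:4](=[CH2:6])[O-:3])cc1.c1cc([C:9]#[CH:7])co1>>c1ccc([N:4]2[CH2:6][C:9](c3ccoc3)=[CH:7][O:3]2)cc1`. I start by reading the partners. In the nitrone `[CH2:6]=[N+:4]([O-:3])c1ccccc1`, N4 carries the phenyl ring and a formal plus charge, O3 carries a formal minus charge, and C6 is the methylene end. In the alkyne `[CH:7]#[C:9]c1ccoc1`, C9 bears the furan ring and C7 is the terminal carbon with its hydrogen. The methylene carbon C6 has to bond to C9, and O3 has to bond to C7. C6-N4 drops to a single bond, while C9-C7 is drawn triple on the left and double on the right. The product `[CH:7]1=[C:9](c2ccoc2)[CH2:6][N:4](c2ccccc2)[O:3]1` has a new five-membered ring made of O3, N4, C6, C9 and C7.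

As drawn, from left to right, this step is a 1,3-dipolar cycloaddition of a nitrone to an alkyne.

At the saddle point the reacting atoms form a ring of five atoms. That saddle point and the minima on both sides were optimised at B3LYP-D3(BJ)/def2-SVP, and every other level here is a single point on those structures. Two practical questions are open. What does it cost to reach the saddle point, and what number does each level put on that cost? For the figures that follow, the level is B3LYP-D3(BJ)/def2-SVP in the gas phase, the energies are given in electronic energy and a barrier is counted from the separated molecules, unless something else is named.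

The geometry's own level gives a barrier of 6.6 kcal/mol at B3LYP-D3(BJ)/def2-SVP in the gas phase, in electronic energy, above the separated molecules. With the dispersion term left off, the calculation has a barrier of 13.6 kcal/mol at B3LYP/def2-SVP//B3LYP-D3(BJ)/def2-SVP in the gas phase, in electronic energy, above the separated molecules. Keeping the dispersion term and changing the basis set brings a barrier of 6.0 kcal/mol at B3LYP-D3(BJ)/6-31G(d)//B3LYP-D3(BJ)/def2-SVP in the gas phase, in electronic energy, above the separated molecules. Another functional on that basis set comes out at a barrier of 8.8 kcal/mol at M06-2X/6-31G(d)//B3LYP-D3(BJ)/def2-SVP in the gas phase, in electronic energy, above the separated molecules. Two levels remain, and they share a basis set. One of them yields a barrier of 11.4 kcal/mol at ωB97M-V/def2-TZVP//B3LYP-D3(BJ)/def2-SVP in the gas phase, in electronic energy, above the separated molecules. The other yields a barrier of 13.5 kcal/mol at ωB97X-D/def2-TZVP//B3LYP-D3(BJ)/def2-SVP in the gas phase, in electronic energy, above the separated molecules.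

Now for the other end of the step, the ring product against the two starting molecules, in the same order of levels. The geometry's own level has a reaction energy of -54.9 kcal/mol at B3LYP-D3(BJ)/def2-SVP in the gas phase, in electronic energy, between the separate, relaxed molecules of the two sides. Next comes a reaction energy of -49.1 kcal/mol at B3LYP/def2-SVP//B3LYP-D3(BJ)/def2-SVP in the gas phase, in electronic energy, between the separate, relaxed molecules of the two sides. The changed basis set brings a reaction energy of -54.8 kcal/mol at B3LYP-D3(BJ)/6-31G(d)//B3LYP-D3(BJ)/def2-SVP in the gas phase, in electronic energy, between the separate, relaxed molecules of the two sides. Its partner level on that basis set has a reaction energy of -58.1 kcal/mol at M06-2X/6-31G(d)//B3LYP-D3(BJ)/def2-SVP in the gas phase, in electronic energy, between the separate, relaxed molecules of the two sides. The pair that share a basis set close the list, with a reaction energy of -53.1 kcal/mol at ωB97M-V/def2-TZVP//B3LYP-D3(BJ)/def2-SVP in the gas phase, in electronic energy, between the separate, relaxed molecules of the two sides. The last entry is a reaction energy of -52.3 kcal/mol at ωB97X-D/def2-TZVP//B3LYP-D3(BJ)/def2-SVP in the gas phase, in electronic energy, between the separate, relaxed molecules of the two sides.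

Back to the barrier, this time with each level set against the one that found the structures. At B3LYP-D3(BJ)/def2-SVP, in electronic energy, the D3(BJ) dispersion term lowers the barrier, counted from the separated molecules, by 7.0 kcal/mol. For the changed basis set, with B3LYP-D3(BJ)/def2-SVP as the reference, B3LYP-D3(BJ)/6-31G(d)//B3LYP-D3(BJ)/def2-SVP moves the barrier, counted from the separated molecules, by no more than 0.6 kcal/mol, in electronic energy in the gas phase: the two values count as about the same. Then, with B3LYP-D3(BJ)/def2-SVP as the reference, M06-2X/6-31G(d)//B3LYP-D3(BJ)/def2-SVP gives a barrier, counted from the separated molecules, that is 2.2 kcal/mol higher, in electronic energy in the gas phase. The pair that share a basis set come at the end of the list. Of these, with B3LYP-D3(BJ)/def2-SVP as the reference, ωB97M-V/def2-TZVP//B3LYP-D3(BJ)/def2-SVP gives a barrier, counted from the separated molecules, that is 4.8 kcal/mol higher, in electronic energy in the gas phase. Finally, with B3LYP-D3(BJ)/def2-SVP as the reference, ωB97X-D/def2-TZVP//B3LYP-D3(BJ)/def2-SVP gives a barrier, counted from the separated molecules, that is 6.9 kcal/mol higher, in electronic energy in the gas phase.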